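`CCC[C:1]#[N+:8][CH-:4]/[CH:9]=[CH:5]/C`

How close do C1 and C5 stand at the transition state?

I write the step down: `CCC[C:1]#[N+:8][CH-:4]/[CH:9]=[CH:5]/C>>CCC[C:1]1=[N:8][CH:4]=[CH:9][C@H:5]1C`.

The step drawn here, read from left to right, is a 1,5-electrocyclisation of a C-vinyl nitrile ylide.

I start on the left. C1 carries the propyl group and a triple bond to N8. N8 bears the positive charge and is joined to C4, which bears the negative charge. C4 is bonded to C9. C9 has a double bond to C5, and C5 carries the methyl group.

Now the right. C1 and C5 are joined, so a ring of five atoms closes: C1, N8, C4, C9, C5. C1-C5 forms, and no bond breaks. C1-N8 drops to a double bond. C9-C5 drops to a single bond. C4-C9 rises to a double bond. C4-N8 is drawn single on both sides, so I leave that one to the calculation.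

My opening question comes next. The optimised saddle point, with a single imaginary frequency of 311i cm-1, has a C1-C5 distance of 2.44 Å at the transition state. I set beside it a C1-C5 distance of 1.52 Å at the product end of the path.

Now I turn to the bond orders. The charges are IAO charges and the bond orders are of Wiberg's kind, in the IAO basis, at B3LYP-D3(BJ)/def2-SVP. How far has the new bond come? I read a C1-C5 bond order of 0.31 at the transition state. C1-C5 stands at 24% of its change in bond order.

What about the bonds along the carbon backbone? I find a C4-C9 bond order of 1.35 and a C9-C5 bond order of 1.54. And the two bonds at nitrogen? There I find a C1-N8 bond order of 1.90 and a C4-N8 bond order of 1.38.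

So where on the path am I? The transition state is early, and the path has a single stage.

Does either end of the new bond change its charge on the way in? I begin with a charge of -0.04 e on C1 at the reactant end of the path and a charge of -0.14 e on C5. I put next to them a charge of 0.03 e on C1 at the transition state and a charge of -0.15 e on C5.

Only now do I ask for the height of the climb. What follows is electronic energy at ωB97M-V/def2-TZVP on geometries from B3LYP-D3(BJ)/def2-SVP in the gas phase, with each barrier counted from the minimum at the reactant end of the path, wherever nothing else is named. For this closure I get a barrier of 9.5 kcal/mol in electronic energy above the minimum at the reactant end of the path at ωB97M-V/def2-TZVP//B3LYP-D3(BJ)/def2-SVP in the gas phase.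

Where does the step end? The ring lies at a -47.6 kcal/mol reaction energy in electronic energy between the minima at the two ends of the path at ωB97M-V/def2-TZVP//B3LYP-D3(BJ)/def2-SVP in the gas phase.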